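`CN(C)C(=O)[CH:4]=[N+:2]=[N-:6].COC[C:9]#[CH:7]`

As drawn, the diazo carbon C4 carries a hydrogen and the group that varies, while the alkyne carries a methoxymethyl arm on its internal carbon C9 and a hydrogen on its terminal carbon C7. One member has dimethylcarbamoyl on C4, `CN(C)C(=O)[CH:4]=[N+:2]=[N-:6].COC[C:9]#[CH:7]>>COC[C:9]1=[CH:7][C@H:4](C(=O)N(C)C)[N:2]=[N:6]1`, and the other has phenyl there, on the same alkyne, `c1ccc([CH:4]=[N+:2]=[N-:6])cc1.COC[C:9]#[CH:7]>>COC[C:9]1=[CH:7][C@H:4](c2ccccc2)[N:2]=[N:6]1`. In both, C4-C7 and N6-C9 form, and a ring of five atoms closes. The one change thus sits directly on C4, an atom that gains a bond.

The forecaster reasoned that the methoxymethyl arm would leave the alkyne electronically plain. It expected the decisive interaction to be the filled orbital of the diazo compound donating into the empty orbital of the alkyne. The forecaster reasoned that the dimethylcarbamoyl group would drain density from C4, depress that filled orbital and stabilise the diazo reactant. The phenyl group was thought to stabilise the diazo compound to a lesser degree and to leave the filled orbital higher. On that reasoning the phenyl member should have the lower barrier, and the forecaster expected a gap of moderate size between the two barriers.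

Unless something else is named, barriers are counted from the separated molecules and given in electronic energy, in the gas phase, at ωB97M-V/def2-TZVP//B3LYP-D3(BJ)/def2-SVP. The blind forecast that the phenyl member would have the lower barrier holds: the barrier in electronic energy above the separated molecules at ωB97M-V/def2-TZVP//B3LYP-D3(BJ)/def2-SVP in the gas phase for the dimethylcarbamoyl member, 18.8 kcal/mol, is higher than that for the phenyl member, 14.5 kcal/mol. On the size of the gap, the blind forecast of 4.0 kcal/mol for the gap by which the phenyl member would lie below the other, both barriers taken in electronic energy above the separated molecules at ωB97M-V/def2-TZVP//B3LYP-D3(BJ)/def2-SVP in the gas phase, came out 0.3 kcal/mol too small, which counts as a hit. In the calculation, the barrier in electronic energy above the separated molecules at ωB97M-V/def2-TZVP//B3LYP-D3(BJ)/def2-SVP in the gas phase of the dimethylcarbamoyl member lies 4.3 kcal/mol above that of the phenyl member.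

At the saddle point of each member, the reacting atoms form a ring of five atoms. In the dimethylcarbamoyl member the carbonyl group on C4 is s-trans, with its oxygen on the side of its bond to C4 away from the double bond C4-N2. The bond to ask about at the changed atom is C4-C7, and then N6-C9 at the other end of the diazo unit. By bond order is meant the Wiberg bond order in the IAO basis, at B3LYP-D3(BJ)/def2-SVP. The two members are about the same in the C4-C7 distance, the N6-C9 distance, the mean share of their change in bond order that the two forming bonds have made and the synchronicity, all at the transition state, and the transition state is early in both members.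

The step ends at the rings `COCC1=C[C@H](C(=O)N(C)C)N=N1` and `COCC1=C[C@H](c2ccccc2)N=N1`, and the reaction energy in electronic energy between the separate, relaxed molecules of the two sides at ωB97M-V/def2-TZVP//B3LYP-D3(BJ)/def2-SVP in the gas phase for the dimethylcarbamoyl member, -51.9 kcal/mol, is higher than that for the phenyl member, -54.5 kcal/mol. The level of the geometries offers a second reading of the two barriers: the barrier in electronic energy above the separated molecules at B3LYP-D3(BJ)/def2-SVP in the gas phase for the phenyl member, 11.2 kcal/mol, is lower than that for the dimethylcarbamoyl member, 14.0 kcal/mol.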